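`Br[C:8]([CH:1]=[CH2:7])=[CH2:2].COC[CH:6]=[O:4]`

Six atoms carry every change in this step: C2, C8, C1 and C7 of the bromodiene `C=CC(=C)Br`, and C6 and O4 of the aldehyde `COCC=O`. At the saddle point these six reacting atoms form a ring, and the approach is endo. With labels, the reaction is `Br[C:8]([CH:1]=[CH2:7])=[CH2:2].COC[CH:6]=[O:4]>>COC[C@H:6]1[CH2:2][C:8](Br)=[CH:1][CH2:7][O:4]1`.

Which bonds must be made? C2 is the methylene end next to the bromine-bearing C8, and it meets the carbonyl carbon, so that C2-C6 forms. C7 is the other methylene end, and with the carbonyl oxygen C7-O4 forms.

What happens to the bonds already present? C8-C1 rises to a double bond. C2-C8 drops to a single bond, C1-C7 drops to a single bond, and C6-O4 drops to a single bond. The product `COC[C@H:6]1[CH2:2][C:8](Br)=[CH:1][CH2:7][O:4]1` holds one oxygen in its new ring, keeps bromine on C8, and carries the methoxymethyl group on C6.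

Where do the geometries come from? The saddle point and the minima on both sides were optimised at B3LYP-D3(BJ)/def2-SVP, and each of the other levels is a single point on those structures. How high is the barrier of this step, and how much of the answer hangs on the level that is named with it? An energy needs its convention before it can be read: the level is B3LYP-D3(BJ)/def2-SVP in the gas phase and the energies are given in electronic energy, unless something else is named; a barrier is counted from the separated molecules.

What does a change of level do to the barrier? The levels are taken by name, one after another, each set against the level of the geometries. Going to the Minnesota level is the opening comparison: set against B3LYP-D3(BJ)/def2-SVP, M06-2X/6-31G(d)//B3LYP-D3(BJ)/def2-SVP raises the barrier, counted from the separated molecules, by 1.6 kcal/mol, both in electronic energy in the gas phase.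

And the range-separated level, with the basis set of the geometries kept? Here, set against B3LYP-D3(BJ)/def2-SVP, ωB97X-D/def2-SVP//B3LYP-D3(BJ)/def2-SVP raises the barrier, counted from the separated molecules, by 3.3 kcal/mol, both in electronic energy in the gas phase.

What comes of the triple-zeta basis set? In that case, set against B3LYP-D3(BJ)/def2-SVP, ωB97X-D/def2-TZVP//B3LYP-D3(BJ)/def2-SVP raises the barrier, counted from the separated molecules, by 6.9 kcal/mol, both in electronic energy in the gas phase.

What, then, are the barriers themselves? In the same order of levels, with the saddle point and the minima on both sides kept as optimised at B3LYP-D3(BJ)/def2-SVP, the barrier in electronic energy above the separated molecules in the gas phase comes to 15.3 kcal/mol at B3LYP-D3(BJ)/def2-SVP, 16.9 kcal/mol at M06-2X/6-31G(d), 18.6 kcal/mol at ωB97X-D/def2-SVP and 22.2 kcal/mol at ωB97X-D/def2-TZVP.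

How does the product stand against the two separate reactants? At the level of the geometries the calculation finds a reaction energy in electronic energy between the separate, relaxed molecules of the two sides at B3LYP-D3(BJ)/def2-SVP in the gas phase that comes to -31.0 kcal/mol. The next level in the order yields a reaction energy in electronic energy between the separate, relaxed molecules of the two sides at M06-2X/6-31G(d)//B3LYP-D3(BJ)/def2-SVP in the gas phase that comes to -37.4 kcal/mol. Then comes a reaction energy in electronic energy between the separate, relaxed molecules of the two sides at ωB97X-D/def2-SVP//B3LYP-D3(BJ)/def2-SVP in the gas phase that comes to -36.6 kcal/mol. The closing entry is a reaction energy in electronic energy between the separate, relaxed molecules of the two sides at ωB97X-D/def2-TZVP//B3LYP-D3(BJ)/def2-SVP in the gas phase that comes to -29.6 kcal/mol.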